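In the reaction `FC(F)(F)[C:5]([CH:10]=[C:4]=[O:2])=[O:7].FC(F)(F)[C:9]#[CH:8]>>FC(F)(F)[c:5]1[cH:10][c:4](=[O:2])[cH:8][c:9](C(F)(F)F)[o:7]1`, two bonds have to be made, O7-C9 and C4-C8, and all the remaining bonds stay in place. The step drawn here, read from left to right, is a [4+2] cycloaddition of an alpha-oxoketene with an alkyne to a 4H-pyran-4-one. The alpha-oxoketene `[O:2]=[C:4]=[CH:10][C:5](=[O:7])C(F)(F)F` has a backbone that runs from O7 through C5 and C10 to C4 and ends in O2. C5 is a ketone carbon: it is double-bonded to O7, single-bonded to C10, and bears a trifluoromethyl group. C10 carries one hydrogen. C4 is the ketene carbon, with double bonds to C10 and to O2, and it carries no hydrogen. The alkyne `[CH:8]#[C:9]C(F)(F)F` is terminal: a triple bond joins C8, which carries one hydrogen, to C9, which bears a trifluoromethyl group. The two molecules join in a definite orientation: the ketone oxygen O7 bonds to the substituted alkyne carbon C9, and the ketene carbon C4 bonds to the terminal alkyne carbon C8. Within the former ketene backbone, O7-C5 drops to a single bond, C10-C4 drops to a single bond, and C5-C10 rises to a double bond. In the former alkyne, C9-C8 is a double bond in the product. The product `[O:2]=[c:4]1[cH:10][c:5](C(F)(F)F)[o:7][c:9](C(F)(F)F)[cH:8]1` holds a new six-membered ring of O7, C5, C10, C4, C8 and C9, closed by the two new bonds. O2 stands outside this ring as a double-bonded oxygen on C4, the two trifluoromethyl groups sit on C5 and C9, the two ring carbons bonded to O7, and C10 and C8 each bear one hydrogen. B3LYP-D3(BJ)/def2-SVP, gas phase, for energies, geometries and harmonic frequencies alike; in this class two molecules meet at the saddle point, and both barriers count from the separated molecules. The energy that vibrations keep at absolute zero, the zero-point energy, differs between starting point and saddle point: that difference is added. A correction of +0.7 kcal/mol leads from 14.8 kcal/mol in electronic energy to 15.5 kcal/mol with zero-point energy. 239 reactions of the class are counted: their median correction is +1.0 kcal/mol, and four of five run from +0.7 kcal/mol to +1.3 kcal/mol. A margin of 0.3 kcal/mol around the electronic barrier plus 1.0 kcal/mol took in at least four in five of these reactions: keep it for a further reaction. Here: 15.8 kcal/mol by the sum, 15.5 kcal/mol by the calculation: 0.3 kcal/mol apart, inside the margin. This step's electronic barrier is better taken from ωB97M-V/def2-TZVP, which on the same geometries gives 22.8 kcal/mol.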